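`C/[CH:5]=[CH:9]/[CH:4]=[CH:8]/CO.N#C[C:2]#[CH:3]`

The ring in which the bonds change has six atoms at the saddle point, C5, C9, C4, C8, C2 and C3, all of them carbon, and they come from two molecules: `C/[CH:5]=[CH:9]/[CH:4]=[CH:8]/CO.N#C[C:2]#[CH:3]>>C[C@@H:5]1[CH:9]=[CH:4][C@H:8](CO)[C:2](C#N)=[CH:3]1`.

As drawn, from left to right, this step is a Diels-Alder reaction with an alkyne as the dienophile.

The diene is an open-chain alcohol. Its four diene carbons run C5, C9, C4, C8, with the double bonds C5-C9 and C4-C8 joined by the single bond C9-C4, and both double bonds are drawn trans. The two ends of this unit carry the substituents: C5 bears a methyl group and one hydrogen, and C8 bears a hydroxymethyl group and one hydrogen. The inner carbons C9 and C4 bear one hydrogen each. The hydroxyl oxygen sits on the methylene carbon attached to C8, one carbon away from the diene unit.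

The dienophile is a small molecule with its triple bond between C2 and C3. C2 bears the cyano group and C3 bears one hydrogen. Both partners are unsymmetrical, so the labels have to say which end meets which.

Two bonds form, C5-C3 and C8-C2. The methyl-bearing end of the diene thus joins the hydrogen-bearing alkyne carbon, and the hydroxymethyl-bearing end joins the cyano-bearing carbon. C5-C9 drops to a single bond, C4-C8 drops to a single bond, and C9-C4 rises to a double bond. C3-C2 goes from a triple bond to a double bond. No bond breaks, and the methyl, hydroxymethyl and cyano groups keep their own bonds.

New in the product is a six-membered carbon ring, closed through C5-C3 and C8-C2. Its two double bonds are C9-C4 and C3-C2, and C5 and C8 are now stereocentres, each with four single bonds and drawn with a set configuration.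

Counted from the separated molecules; in this class two molecules meet at the saddle point; all at B3LYP-D3(BJ)/def2-SVP, geometries and harmonic frequencies too, as ideal gases at 298.15 K and 1 atm each. A Gibbs free energy of activation adds to the electronic barrier the changes in zero-point energy, thermal enthalpy and, times minus the temperature, entropy. This reaction's barrier: 9.8 kcal/mol in electronic energy, 22.7 kcal/mol in free energy; the correction is +12.9 kcal/mol. By itself the entropy term is +12.7 kcal/mol: two molecules that moved freely are one unit at the saddle point, and that motion is now vibration. Over 78 counted reactions of the class: a median of +12.2 kcal/mol, +11.3 kcal/mol to +12.6 kcal/mol for four in five; here it lies over that range. Among these reactions a correction of +12.2 kcal/mol brought the electronic barrier to the one in free energy, within a margin of 0.9 kcal/mol, in at least four cases in five. For this reaction the sum is 22.0 kcal/mol, the computed barrier 22.7 kcal/mol: a gap of 0.7 kcal/mol, inside the margin; the margin is the longer of that range's two sides from the median, so a reaction beyond the end nearer the median can still lie inside it. On the same geometries the more reliable ωB97M-V/def2-TZVP gives this step an electronic barrier of 17.0 kcal/mol.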